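Start with what sits on and next to the reacting atoms, and read it off the reaction as drawn: `C[C:9](=O)[C@@:7]1(C)[CH:5]=[CH:6][C:3](c2ccc(F)cc2)=[CH:8]1>>C[C:9](=O)[C@H:8]1[C:7](C)=[CH:5][CH:6]=[C:3]1c1ccc(F)cc1`. As drawn, from left to right, this step is a [1,5]-sigmatropic shift of an acyl group around a cyclopentadiene ring.

What do you see at C7? It is a ring carbon with four carbon neighbours: C5, C8, a methyl group and C9, the carbonyl carbon of an acetyl group. It bears no hydrogen, and as drawn it is a stereocentre. What stands next to it? On one side lies C8, which carries one hydrogen and is doubly bonded to C3, and C3 bears the para-fluorophenyl group. On the other side lies C5, which carries one hydrogen and is doubly bonded to C6, and C6 carries one hydrogen as well. The ring you are looking at has five carbon atoms and two double bonds.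

Which bonds change? C9-C7 breaks and C9-C8 forms, so the acetyl group leaves C7 for its ring neighbour C8. And C9 itself? It bears its oxygen and its methyl group on both sides of the arrow. In the ring, C7-C5 rises to a double bond and C3-C6 rises to a double bond, while C8-C3 drops to a single bond and C6-C5 drops to a single bond.

What is new in the product? C8 is now the one saturated carbon of the ring and a stereocentre, bearing its hydrogen and the acetyl group. C7 is now a doubly bonded ring carbon that carries the methyl group.

Counted from the reactant at its lowest located minimum: electronic energies, gas phase, geometries from B3LYP-D3(BJ)/def2-SVP throughout. From B3LYP-D3(BJ)/def2-SVP to B3LYP-D3(BJ)/def2-TZVP this step's barrier goes from 25.1 kcal/mol to 25.4 kcal/mol: by +0.3 kcal/mol. Of its class 136 steps are computed alike: for them that move has a median of +0.3 kcal/mol, and eight of ten lie between -0.4 kcal/mol and +0.8 kcal/mol: this step lies inside that span. A small median move, +0.3 kcal/mol: what counts on a next step of this class computed alike is the allowance, 0.7 kcal/mol around the barrier at B3LYP-D3(BJ)/def2-SVP with the median added: it held in eight of ten or more of these steps. For this step too the sum came within the allowance: 25.4 kcal/mol, 0.0 kcal/mol from its barrier at B3LYP-D3(BJ)/def2-TZVP; without the median added the miss is 0.3 kcal/mol; this step is itself among the 136 steps counted.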